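`Cl[C:2]1=[CH:5][CH:7]=[CH:1]C1.N#C[CH:8]=[CH2:9]>>N#C[C@H:8]1[C@@:2]2(Cl)C[C@H:1]([CH:7]=[CH:5]2)[CH2:9]1`

`CO[C:2]1=[CH:5][CH:7]=[CH:1]C1.N#C[CH:8]=[CH2:9]>>CO[C@@:2]12C[C@@H:1]([CH:7]=[CH:5]1)[CH2:9][C@@H:8]2C#N`

One class holds both reactions shown: taken from left to right as drawn, either one is a Diels-Alder reaction.

I start with what the chloro member and the methoxy member have in common. On the left-hand side of each stands a five-membered ring with two double bonds, C2-C5 and C7-C1, and a ring methylene linking C1 to C2. Beside it stands the same alkene, with the cyano group on C8 and a bare methylene end at C9. The right-hand side of each is one molecule with two bridged rings: a six-membered ring of C2, C5, C7, C1, C9 and C8, spanned by that ring methylene. In both members, C2-C8 forms and C1-C9 forms. C2-C5, C7-C1 and C8-C9 each drop to a single bond, and C5-C7 rises to a double bond. No single bond of the left-hand side is gone. One group is changed: the chloro member has a chlorine on C2, and the methoxy member has a methoxy group there, bonded through its oxygen. On the left-hand side, that group sits on an end carbon of the two double bonds, an atom whose bonds change. On the right-hand side, it sits on the same C2, now a bridgehead carbon carrying the new bond to C8.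

One definition serves both members: right-hand side less left-hand side, taken between the separate, relaxed molecules of the two sides; a difference of 1.0 kcal/mol or less is too close to call; above that, the lower reaction energy is the more negative or less positive one; the four reaction energies are computed at B3LYP-D3(BJ)/def2-SVP for the gas phase; the four numbers rest on the structures optimised at B3LYP-D3(BJ)/def2-SVP, on which the harmonic frequencies are computed at the same level; each free energy is that of ideal gases at 1 atm and 298.15 K; where two molecules become one, the free motion of two is traded for vibration in one, and the entropy so lost puts the reaction energy in free energy above the electronic one.

For the reaction energy in electronic energy the calculation returns -27.9 kcal/mol for the chloro member and -24.0 kcal/mol for the methoxy member; the two differ by 3.9 kcal/mol, with the chloro member the lower.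

The chloro member's reaction energy in free energy amounts to -9.3 kcal/mol, the methoxy member's to -5.8 kcal/mol, so that the chloro member lies 3.5 kcal/mol lower.

The difference, the methoxy member's reaction energy less the chloro member's, is itself a reaction energy: that of a formal exchange, the methoxy member's reaction run forwards and the chloro member's run backwards.

The shifts from electronic energy to free energy are +18.6 kcal/mol (the chloro member) and +18.2 kcal/mol (the methoxy member); that takes the difference from +3.9 kcal/mol to +3.5 kcal/mol: a change of 0.4 kcal/mol.

Within the class (3,577 counted pairs from 3,821 reactions), by size, reaction energies shift by 18.9 kcal/mol in the median and differences change by 0.4 kcal/mol; eight in ten differences change by no more than 0.8 kcal/mol; a lower member can be named in electronic energy in 2,301 pairs: in free energy the same member is lower in 2,071, the other in none, and the call is too close in 230; this pair was itself counted.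

In the case of one more pair from this class, estimate the difference in free energy by the one in electronic energy; eight times out of ten the two lie within 0.8 kcal/mol; in 2,071 of the 2,301 ranked pairs the lower member stays the same; the 0.4 kcal/mol of a difference compares with 18.9 kcal/mol for a reaction energy on its own: at least double; agreement between the two settings is counted; the accuracy of the harmonic treatment is a separate matter.

Carried over unchanged, this pair's difference would be off by 0.4 kcal/mol, within the 0.8 kcal/mol allowed; the ranking is the same both times: the chloro member lies lower in electronic energy and in free energy.

How often such an estimate holds was counted on some computed cases of the class; for further cases it may hold less often.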